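What the forecaster had in front of it: the structures, the bonds that change, the level, the medium and the question asked. It had no number of the calculation, no length, no energy, no orbital.

The step as drawn: `OC[c:1]1[n:7][n:3][cH:2][n:11][n:5]1.CO[C:8]#[CH:10]>>CO[C:8]1=[CH:10][C@:1]2(CO)[N:7]=[N:3][C@H:2]1[N:11]=[N:5]2`. The step drawn here, read from left to right, is a Diels-Alder reaction of an azine with an alkyne. Partner A is `OC[c:1]1[n:7][n:3][cH:2][n:11][n:5]1`, which bears C1, C2, N3, N5, N7 and N11, and partner B is `[CH:10]#[C:8]OC`, which bears C8 and C10.

Read the drawing slowly. Partner A is a six-membered ring of four nitrogens and two carbons. Going round it the atoms run C1, N7, N3, C2, N11, N5 and back to C1. C1 carries the hydroxymethyl group and C2 carries a hydrogen. Partner B is a two-carbon alkyne: C8 carries the methoxy group and C10 carries a hydrogen. Two bonds form, C1-C10 and C2-C8, one at each ring carbon. In the product N5-N11 and N7-N3 are drawn double, the ring bonds at C1 and C2 are drawn single, and C10-C8 is drawn double where it was triple. C1 and C2 end up as bridgeheads, joined by three bridges: N7-N3, N5-N11 and C10-C8.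

The forecaster reasoned that the four nitrogens draw density off the two ring carbons. It reasoned that the methoxy group on C8 pushes density through the triple bond onto C10. C10 should then be the nucleophilic end of the alkyne, and C8 should be the less nucleophilic end. The forecaster expected both ring carbons to be electrophilic and the hydroxymethyl group to matter only weakly. C1-C10 should therefore be clearly more advanced than C2-C8 at the transition state, and C2-C8 should be clearly longer. The forecaster reasoned that a small frontier-orbital gap and a strongly exothermic step would both place the transition state early on the path. For the barrier from the complex of the two partners it expected a value above that of a hydrocarbon diene with an activated dienophile and below that of a neutral pairing.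

Now the calculation. The saddle point has a single imaginary frequency of 471i cm-1. The path has a single stage. The question of lengths opens with the bond at C1: the optimised structure has C1-C10 at 2.17 Å at the transition state. The forecast of 2.20 Å for C1-C10 turned out 0.03 Å too long, which counts as a hit. Over at the other ring carbon the structure has C2-C8 at 2.19 Å. The forecast of 2.50 Å for C2-C8 turned out 0.31 Å too long. For comparison, the finished bonds have C1-C10 at 1.49 Å at the product end of the path and C2-C8 at 1.49 Å.

A word on the yardstick before going on: charges are IAO charges and bond orders are Wiberg bond orders in the IAO basis, at B3LYP-D3(BJ)/def2-SVP. The forming pair shows a bond order of 0.31 for C1-C10 at the transition state and a bond order of 0.29 for C2-C8. C1-C10 and C2-C8 are about equally far along at the transition state, and along the path C1-C10 and C2-C8 change together. Of the stretching of the two forming bonds in the imaginary mode, C1-C10 makes up 47%. C1-C10 has made 30% of its change in bond order at the transition state, and C2-C8 has made 29% of its change in bond order. On average the two forming bonds stand at 30% of their change in bond order, with a synchronicity of 0.97 at the transition state. The blind forecast that the transition state would be early holds: the saddle point is early. Around the ring, the nitrogen pairs show a bond order of 1.57 for N5-N11 at the transition state and a bond order of 1.59 for N7-N3, and the alkyne bond shows a bond order of 2.36 for C10-C8.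

Which frontier pairing lies closer? The gap from the HOMO of partner A to the LUMO of partner B at B3LYP-D3(BJ)/def2-SVP, 8.3 eV, is larger than the gap from the HOMO of partner B to the LUMO of partner A at B3LYP-D3(BJ)/def2-SVP, 3.2 eV.

Then the energies. The setting, unless another is named: electronic energy, ωB97X-D/def2-TZVP//B3LYP-D3(BJ)/def2-SVP, the gas phase, with a barrier measured from the complex of the two partners. The step as a whole is worth a -42.2 kcal/mol reaction energy at ωB97X-D/def2-TZVP//B3LYP-D3(BJ)/def2-SVP in the gas phase, in electronic energy, between the minima at the two ends of the path. What does the change of shape cost? The electronic distortion energy of partner A at B3LYP-D3(BJ)/def2-SVP in the gas phase, 18.2 kcal/mol, is larger than that of partner B, 10.3 kcal/mol. Set against that cost stands an electronic interaction energy of -19.0 kcal/mol between the two distorted partners at the transition state at B3LYP-D3(BJ)/def2-SVP in the gas phase. Next comes a 9.5 kcal/mol barrier at B3LYP-D3(BJ)/def2-SVP in the gas phase, in electronic energy, above the separated molecules. Beside it stands an 18.7 kcal/mol barrier at B3LYP-D3(BJ)/def2-SVP in the gas phase, in electronic energy, above the complex of the two partners. One caution: in a basis of this size each partner borrows the other's basis functions once the two are close, which lowers the complex and the transition state by a few kcal/mol against the separated molecules (basis-set superposition). Then the other single points on those structures, one at a time. One entry is a 15.0 kcal/mol barrier at PBE0-D3(BJ)/def2-SVP//B3LYP-D3(BJ)/def2-SVP in the gas phase, in electronic energy, above the complex of the two partners. Next comes an 18.1 kcal/mol barrier at M06-2X/6-31G(d)//B3LYP-D3(BJ)/def2-SVP in the gas phase, in electronic energy, above the complex of the two partners. After that stands a 19.5 kcal/mol barrier at M06-2X/6-311+G(d,p)//B3LYP-D3(BJ)/def2-SVP in the gas phase, in electronic energy, above the complex of the two partners. Last of these comes a 22.7 kcal/mol barrier at ωB97X-D/def2-TZVP//B3LYP-D3(BJ)/def2-SVP in the gas phase, in electronic energy, above the complex of the two partners. The blind forecast of 16.0 kcal/mol for the barrier in electronic energy above the complex of the two partners at ωB97X-D/def2-TZVP//B3LYP-D3(BJ)/def2-SVP in the gas phase turned out 6.7 kcal/mol too low.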